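Take the reaction as drawn: `C/N=[N:1]/[NH:5]/[C:9](N)=N/O>>[H]/[O+]=N/[C:9](=[NH2+])[N:1]([N-]C)[NH-:5]`. What sits on the reacting atoms? On the left, N1 is doubly bonded to a nitrogen that bears the methyl group, and it is singly bonded to N5. N5 carries one hydrogen and links to C9. C9 holds an amino group and a double bond to a nitrogen with a hydroxyl group. Now look to the right. What has changed? C9 sits on N1, and N5 hangs from N1 with its one hydrogen. So C9-N1 forms and N5-C9 breaks in the same step: C9 shifts from one nitrogen to its neighbour. You can also count formal charges. The reactant as drawn has none. The product has four: two positive, on the oxygen and the amino nitrogen, and two negative, on N5 and the methyl-bearing nitrogen.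

How high is the saddle point of this shift, and what does the reaction energy come to? And how far do those numbers differ from level to level? The saddle point and the minima on both sides were optimised at B3LYP-D3(BJ)/def2-SVP, and every other level here is a single point on those geometries. The level is B3LYP-D3(BJ)/def2-SVP in the gas phase and the energies are given in electronic energy, unless something else is named; a barrier is counted from the minimum at the reactant end of the path.

Start with the level of the geometries. What is the barrier? The calculation finds a barrier of 75.0 kcal/mol in electronic energy above the minimum at the reactant end of the path at B3LYP-D3(BJ)/def2-SVP in the gas phase. And the other end of the path? You get a reaction energy in electronic energy between the minima at the two ends of the path at B3LYP-D3(BJ)/def2-SVP in the gas phase that comes to 29.8 kcal/mol.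

Next comes a single point on the same geometries. What is the barrier now? The computed value is a barrier of 75.8 kcal/mol in electronic energy above the minimum at the reactant end of the path at B3LYP/def2-SVP//B3LYP-D3(BJ)/def2-SVP in the gas phase. Beside it stands a reaction energy in electronic energy between the minima at the two ends of the path at B3LYP/def2-SVP//B3LYP-D3(BJ)/def2-SVP in the gas phase that comes to 31.5 kcal/mol. What does the dispersion term do to the barrier? At B3LYP-D3(BJ)/def2-SVP, in electronic energy, the D3(BJ) dispersion term moves the barrier, counted from the minimum at the reactant end of the path, by 0.9 kcal/mol, which counts as about the same.

Last comes one more single point on those geometries. What do you read for the barrier? This single point gives a barrier of 76.6 kcal/mol in electronic energy above the minimum at the reactant end of the path at M06-2X/def2-TZVP//B3LYP-D3(BJ)/def2-SVP in the gas phase. For the two ends of the path, you have a reaction energy in electronic energy between the minima at the two ends of the path at M06-2X/def2-TZVP//B3LYP-D3(BJ)/def2-SVP in the gas phase that comes to 32.3 kcal/mol. And the shift against the level of the geometries? In electronic energy in the gas phase, the change from B3LYP-D3(BJ)/def2-SVP to M06-2X/def2-TZVP//B3LYP-D3(BJ)/def2-SVP raises the barrier, counted from the minimum at the reactant end of the path, by 1.7 kcal/mol.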